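`C=[CH:2][NH:9][C:3](=C)[OH:1]`

N9 carries one hydrogen and links two unsaturated carbons. On one side stands C2, the inner carbon of a vinyl group; on the other stands C3, which bears a methylene end and the hydroxyl oxygen O1. The reaction as drawn is `C=[CH:2][NH:9][C:3](=C)[OH:1]>>C=[CH:2][OH:1].C=[C:3]=[NH:9]`.

Reading the two sides against each other, O1 passes from C3 to C2 and one molecule becomes two. C2-O1 forms, while C3-O1 and N9-C2 break. N9-C3 rises to a double bond. The vinyl group leaves with O1 as `C=[CH:2][OH:1]`, and N9, C3 and the methylene end remain as `C=[C:3]=[NH:9]`. The hydrogens on O1 and N9 stay on those atoms as drawn. At the saddle point the reacting atoms C2, N9, C3 and O1 form a ring of four atoms.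

The saddle point and the minima on both sides were optimised at B3LYP-D3(BJ)/def2-SVP, and every other level here is a single point on those geometries. What does a change of level do to the barrier of this one saddle point? In which direction does each shift go, and how large is it? And what becomes of the reaction energy between the same two minima?

What follows is electronic energy at B3LYP-D3(BJ)/def2-SVP in the gas phase wherever nothing else is named, with each barrier counted from the minimum at the reactant end of the path. The shifts come ahead of the barriers themselves, one level name at a time. The sequence opens with the same basis set. Going from B3LYP-D3(BJ)/def2-SVP to B3LYP/def2-SVP//B3LYP-D3(BJ)/def2-SVP, in electronic energy in the gas phase, moves the barrier, counted from the minimum at the reactant end of the path, by 0.3 kcal/mol, which counts as about the same. Next comes a level with another functional and another basis set: going from B3LYP-D3(BJ)/def2-SVP to M06-2X/def2-TZVP//B3LYP-D3(BJ)/def2-SVP, in electronic energy in the gas phase, moves the barrier, counted from the minimum at the reactant end of the path, by 0.1 kcal/mol, which counts as about the same. A further functional on that same basis set is the last case: going from B3LYP-D3(BJ)/def2-SVP to ωB97M-V/def2-TZVP//B3LYP-D3(BJ)/def2-SVP, in electronic energy in the gas phase, lowers the barrier, counted from the minimum at the reactant end of the path, by 2.1 kcal/mol.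

Now the barriers themselves, in the same order of levels. With the saddle point and the minima on both sides kept as optimised at B3LYP-D3(BJ)/def2-SVP, the barrier in electronic energy above the minimum at the reactant end of the path in the gas phase comes to 92.9 kcal/mol at B3LYP-D3(BJ)/def2-SVP, 93.2 kcal/mol at B3LYP/def2-SVP, 93.0 kcal/mol at M06-2X/def2-TZVP and 90.8 kcal/mol at ωB97M-V/def2-TZVP.

Now the reaction energies between the two ends of that path. The calculation has a reaction energy in electronic energy between the minima at the two ends of the path at B3LYP-D3(BJ)/def2-SVP in the gas phase that comes to 29.6 kcal/mol. Beside it stands a reaction energy in electronic energy between the minima at the two ends of the path at B3LYP/def2-SVP//B3LYP-D3(BJ)/def2-SVP in the gas phase that comes to 28.3 kcal/mol. The sequence continues with a reaction energy in electronic energy between the minima at the two ends of the path at M06-2X/def2-TZVP//B3LYP-D3(BJ)/def2-SVP in the gas phase that comes to 27.4 kcal/mol, and it closes with a reaction energy in electronic energy between the minima at the two ends of the path at ωB97M-V/def2-TZVP//B3LYP-D3(BJ)/def2-SVP in the gas phase that comes to 26.3 kcal/mol.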